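`Cl/[CH:3]=[CH:7]/[CH:8]=[CH2:4].CC(=O)OC[CH:9]=[O:5]`

How high is the barrier of this step, and how far does that number differ from one level of theory to another?

Start with the ring of six reacting atoms at the saddle point: C3, C7, C8 and C4 come from the chlorine-bearing chain, C9 and O5 from the aldehyde group of the partner. The reaction as drawn is `Cl/[CH:3]=[CH:7]/[CH:8]=[CH2:4].CC(=O)OC[CH:9]=[O:5]>>CC(=O)OC[C@H:9]1[CH2:4][CH:8]=[CH:7][C@@H:3](Cl)[O:5]1`. As drawn, from left to right, this step is a hetero-Diels-Alder reaction of a diene with a heterodienophile.

Now read the structures. C3 carries the chlorine, C4 is the methylene end of the chain, and C9 is the aldehyde carbon, which carries the acetoxymethyl group. Two bonds form: C4-C9 and C3-O5. C9-O5 drops to a single bond. C4-C8 and C7-C3 each drop to a single bond, and C8-C7 rises to a double bond. The product `CC(=O)OC[C@H:9]1[CH2:4][CH:8]=[CH:7][C@@H:3](Cl)[O:5]1` is a six-membered ring holding one oxygen, with the chlorine still on C3 and the acetoxymethyl group still on C9. The saddle point found here is the endo one, with acetoxymethyl as the reference group.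

The saddle point and the minima on both sides were optimised at B3LYP-D3(BJ)/def2-SVP. The two remaining levels are single points on those structures. That leaves three questions. How high does the saddle point stand above the separated molecules? What is the energy of the reaction from one side to the other? And how far do these numbers differ between levels?

What follows is electronic energy at B3LYP-D3(BJ)/def2-SVP in the gas phase, with each barrier counted from the separated molecules, wherever nothing else is named. The climb to the saddle point comes out as a barrier of 16.5 kcal/mol in electronic energy above the separated molecules at B3LYP-D3(BJ)/def2-SVP in the gas phase. For the two sides of the reaction, the calculation finds a reaction energy that comes to -32.5 kcal/mol in electronic energy between the separate, relaxed molecules of the two sides at B3LYP-D3(BJ)/def2-SVP in the gas phase.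

Take the level with the same basis set next, ωB97X-D/def2-SVP. Its single points give a barrier of 20.0 kcal/mol in electronic energy above the separated molecules at ωB97X-D/def2-SVP//B3LYP-D3(BJ)/def2-SVP in the gas phase. The two sides of the reaction are separated by a reaction energy that comes to -37.0 kcal/mol in electronic energy between the separate, relaxed molecules of the two sides at ωB97X-D/def2-SVP//B3LYP-D3(BJ)/def2-SVP in the gas phase. Placed beside the geometry's own level, set against B3LYP-D3(BJ)/def2-SVP, ωB97X-D/def2-SVP//B3LYP-D3(BJ)/def2-SVP raises the barrier, counted from the separated molecules, by 3.5 kcal/mol; both barriers are in electronic energy in the gas phase.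

Now keep that method and change the basis set, which brings us to ωB97X-D/6-311+G(d,p). The saddle point now stands at a barrier of 21.4 kcal/mol in electronic energy above the separated molecules at ωB97X-D/6-311+G(d,p)//B3LYP-D3(BJ)/def2-SVP in the gas phase. For the two sides, this last set of single points gives a reaction energy that comes to -31.9 kcal/mol in electronic energy between the separate, relaxed molecules of the two sides at ωB97X-D/6-311+G(d,p)//B3LYP-D3(BJ)/def2-SVP in the gas phase. Once again measured from the geometry's own level, set against B3LYP-D3(BJ)/def2-SVP, ωB97X-D/6-311+G(d,p)//B3LYP-D3(BJ)/def2-SVP raises the barrier, counted from the separated molecules, by 4.9 kcal/mol; both barriers are in electronic energy in the gas phase.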